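How far along its path does the saddle point of this step lie, and where does that place it among the steps of its class? At the reactant end of the path every bond stands as drawn on the left of this reaction: `COc1cccc([S@:3]([CH2:9][CH:8]=[CH2:2])=[O:5])c1>>COc1cccc([S:3][O:5][CH2:2][CH:8]=[CH2:9])c1`. The step drawn here, read from left to right, is a [2,3]-sigmatropic rearrangement of an allylic sulfoxide or selenoxide (the Mislow-Evans type).

On the left stands a sulfoxide. Its sulfur, S3, carries the oxygen O5, an aryl ring and an allyl chain. The chain begins at the methylene carbon C9, which is bonded to S3, and runs through the methine carbon C8 to the terminal methylene carbon C2; the double bond of the chain joins C8 and C2. The chain bears hydrogens alone: two on C9, one on C8 and two on C2. The aryl ring is a benzene ring of six carbons, and a methoxy group stands on it meta to the sulfur. S3 is drawn as a stereocentre with one definite configuration.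

On the right stands a sulfenate ester. Here S3 has two neighbours, the same aryl ring and O5, and no stereocentre is drawn. O5 now links S3 to C2, and the allyl chain is attached through the carbon that was its terminal alkene carbon. The aryl ring and its methoxy group stay as they were, and S3 keeps its bond to the ring.

Going from left to right, C2-O5 forms and C9-S3 breaks. These are the two bonds made or lost outright. Three further bonds change their order: C8-C9 rises to a double bond, C2-C8 drops to a single bond, and S3-O5 drops to a single bond. C9, which was bonded to sulfur, becomes the terminal methylene carbon of the new alkene, and the allyl chain has changed ends. All five atoms S3, O5, C2, C8 and C9 take part, and at the saddle point they form a ring of five atoms.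

Counted from the minimum at the reactant end of the path, the energies are electronic, at B3LYP-D3(BJ)/def2-SVP in the gas phase; how far a bond has come is measured by the share made of its change in Wiberg bond order from end to end of the path. The barrier comes to 11.6 kcal/mol, the reaction energy to -9.5 kcal/mol. At the saddle point C2-O5 measures 2.10 Å (bond order 0.35) and C9-S3 measures 2.49 Å (bond order 0.33). At the saddle point the two forming and breaking bonds have come 47% of their way on the mean; its class, 43 steps computed alike, has a median of 45%, with eight of ten from 39% to 48%: this step lies at the upper edge of that span, within a point of its end. Of these steps the half with a reaction energy of -10.6 kcal/mol or under has its saddle points at a median of 42%, the other half at 47%: in this class the bonds have come less far at the saddle points of the more downhill steps; this step is of the less downhill half. Three classes, computed alike and ordered by their median reaction energies, each with that median and, behind it, the median of how far the bonds have come at its saddle points: a 1,3-dipolar cycloaddition of an azomethine ylide to an alkene, 258 steps: -43.0 kcal/mol, 27%; this step's class, 43 steps: -10.6 kcal/mol, 45%; a Nazarov cyclisation, 48 steps: -4.2 kcal/mol, 43%. Eight of ten or more of the steps of this step's class keep within 6 points of its median; allow for as much on a next step of the class; less far the more downhill that next step is. A basis as small as def2-SVP describes oxidised sulfur poorly. With the geometries unchanged, a better level, ωB97M-V/def2-TZVP, gives this step a barrier of 23.9 kcal/mol and a reaction energy of +0.2 kcal/mol. At ωB97M-V/def2-TZVP the median reaction energy for this step's class would be about -2 kcal/mol in place of -10.6 kcal/mol. At ωB97M-V/def2-TZVP the median reaction energy for the 1,3-dipolar cycloaddition of an azomethine ylide to an alkene would be about -52 kcal/mol in place of -43.0 kcal/mol. At ωB97M-V/def2-TZVP the median reaction energy for the Nazarov cyclisation would be about -6 kcal/mol in place of -4.2 kcal/mol. By experiment, the equilibrium between an allylic sulfoxide and its sulfenate usually lies on the side of the sulfoxide.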